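Student: When dimethyl ether adds across the aldehyde of `[H]/N=C(/N)[CH:4]=[O:9]`, what does the saddle point look like, and how high does it stand?

Tutor: Read the drawn structures before anything else. The carbonyl carbon C4 carries one hydrogen, the double bond to O9 and an amidine carbon, which in turn bears an imine nitrogen and an amino group. In the ether `C[O:1][CH3:5]`, O1 sits between two methyl groups, and one of them is C5. The product `[H]/N=C(/N)[CH:4]([O:9][CH3:5])[O:1]C` has two methoxy groups on C4. Setting the two sides next to each other gives the list of changes. O1-C4 forms. C5-O9 forms. C5-O1 breaks. C4-O9 drops to a single bond. The reacting atoms C4, O9, C5 and O1 form a ring of four atoms at the transition state.

What would one make of this with the structures alone? The forecaster reasoned that the small ring forces both oxygens onto the same side of C5. It thought that a methyl carbon exchanging one oxygen for another would want the linear arrangement, so the barrier should be very high. The forecaster judged the ether a weak nucleophile, and it expected no relief in the gas phase for the charge separation at an oxonium-like O1. The forecaster thought that the amidine nitrogens would make O9 more basic and help a little, but that premise is mistaken: an amidine attached through its carbon withdraws electron density, and its nitrogens cannot donate to O9 by conjugation. For the geometry, it expected C5 to sit roughly between the two oxygens with both partial bonds long. The forecaster argued that the new bond to C4 would drain electron density from O1, so the breaking bond should be further along than the forming methyl-oxygen bond.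

Bond orders (Wiberg, IAO basis) and IAO charges are ours, at B3LYP-D3(BJ)/def2-SVP on the geometries of the RGD1 data set. The saddle point and the energies are that set's own: electronic energies at B3LYP-D3/TZVP in the gas phase, each side as the set optimised it, each molecule on its own. The set assigned the saddle point to this reaction with a trained classifier, and it reports no path followed from it at a DFT level.

Now the picture at the saddle point itself. The optimised structure has lengths of 1.54 Å for O1-C4 and 2.11 Å for C5-O9 and 1.99 Å for C5-O1 at the transition state. For the forming methyl contact, the forecast of 2.10 Å for C5-O9 came out 0.01 Å too short, which counts as a hit. The forecast of 2.05 Å for C5-O1 came out 0.06 Å too long, which counts as a hit.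

How far has each bond come? In bond-order terms, O1-C4 stands at 76% of its change in bond order, and C5-O9 stands at 43% of its change in bond order. For the breaking bond, C5-O1 stands at 57% of its change in bond order. Between the two forming bonds, O1-C4 is further along than C5-O9 at the transition state. Concerning the two bonds at the methyl carbon, the blind forecast that C5-O1 would be further along than C5-O9 at the transition state has the numbers leaning in its favour: they put C5-O1 ahead, though not by enough on every measure for a firm call. As to where the saddle point lies between the two sides, this is a central transition state.

Only now the energies. The calculation finds a barrier above the separate reactants that comes to 63.1 kcal/mol. On that height, the blind forecast of 52.0 kcal/mol for the barrier came out 11.1 kcal/mol too low. Comparing the two sides yields a reaction energy of -9.7 kcal/mol. The way back from the acetal faces a reverse barrier of 72.8 kcal/mol above the product.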